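`C[S@@:6](=[N:9]C(=O)C#N)[C:5](C)(C)[CH3:2]`

Which molecules stand on the two sides of this step, and which bonds differ between them? S6 carries a methyl group and the central carbon C5 of a tert-butyl group, and N9, joined to S6 by a double bond, carries a carbonyl group that bears a cyano group: `C[S@@:6](=[N:9]C(=O)C#N)[C:5](C)(C)[CH3:2]>>C[S:6][NH:9]C(=O)C#N.C[C:5](C)=[CH2:2]`. As drawn, from left to right, this step is a syn elimination of a sulfilimine over five centres, the nitrogen taking the beta hydrogen, giving an alkene and a sulfenamide. The left side is one molecule, the sulfilimine `C[S@@:6](=[N:9]C(=O)C#N)[C:5](C)(C)[CH3:2]`, whose sulfur S6 is drawn as a stereocentre. The right side is two molecules, the sulfenamide `C[S:6][NH:9]C(=O)C#N` and the alkene `[CH2:2]=[C:5](C)C`. H2 sits on C2, one of the three methyl carbons of the tert-butyl group. H2-C2 breaks and H2-N9 forms, which places this hydrogen on the nitrogen that bears the carbonyl group. C5-S6 is the bond between the tert-butyl group and the sulfur, and it breaks as well. C2-C5 rises to a double bond, and C2 is the methylene end of the alkene. The sulfur-nitrogen bond is drawn double in the sulfilimine and single in the sulfenamide, and the sulfenamide sulfur carries no stereo mark. No atom on either side is drawn with a formal charge. Both reaction energies are differences between the separate, relaxed molecules of the two sides, product side less reactant side; the class is one in which one molecule becomes two; the geometries, the harmonic frequencies and the energies all come from one level, B3LYP-D3(BJ)/def2-SVP in the gas phase. This step's reaction energy: 1.3 kcal/mol in electronic energy, -0.9 kcal/mol with zero-point energy; the correction is -2.2 kcal/mol. Every vibration keeps some energy even at absolute zero, its zero-point energy, and the correction is the change of that energy; one molecule ends as two, so some vibrations have turned into free motion, and the product side holds less zero-point energy. Whatever the class, over 8,900 computed steps in which one molecule becomes two, the largest with 27 non-hydrogen atoms, the middle one of the corrections is -3.7 kcal/mol; four in five stay between -5.0 kcal/mol and -2.4 kcal/mol; a step of an unknown class can go by the rule by the count of molecules: take 3.7 kcal/mol off its electronic reaction energy, with a margin of 1.3 kcal/mol. The 95 steps counted for this class have their median correction at -2.6 kcal/mol, and four in five of the corrections lie between -3.0 kcal/mol and -2.3 kcal/mol; this step lies over that range. To estimate the reaction energy with zero-point energy of a further step of this class, take 2.6 kcal/mol off its electronic reaction energy and allow a margin of 0.4 kcal/mol, and at least four in five of the counted corrections lie that near the median; what the margin covers is the correction's spread, not the error of a reaction energy. For this step the count of molecules alone leads to -2.4 kcal/mol, the calculation to -0.9 kcal/mol: a gap of 1.5 kcal/mol, outside the count's margin of 1.3 kcal/mol. The class's rule, worked likewise: 1.3 kcal/mol less 2.6 kcal/mol gives -1.3 kcal/mol, and that lies 0.4 kcal/mol from the computed -0.9 kcal/mol, inside the class's margin of 0.4 kcal/mol; on this step the class's rule is the closer of the two; since the class's margin is the longer side of the class's range, a step beyond the end nearer the median can still lie inside that margin. This step's electronic reaction energy is better taken from ωB97M-V/def2-TZVP, which on the same geometries gives +5.6 kcal/mol. With zero-point energy that makes +3.4 kcal/mol, which is uphill, not downhill.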